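Question: for the cycloaddition `C[C:8](=[CH2:4])[C:6](C)=[O:7].C1C[CH:9]=[CH:3]O1>>C[C:8]1=[C:6](C)[O:7][C@H:3]2OCC[C@H:9]2[CH2:4]1`, how high is the barrier at each of the levels applied to one set of optimised structures, and how does each differ from the level of the geometries?

Begin with the structures as drawn. In `C[C:8](=[CH2:4])[C:6](C)=[O:7]` the methylene end C4 is doubly bonded to C8, C8 bears a methyl group and is singly bonded to the carbonyl carbon C6, and C6 bears a second methyl group and the oxygen O7. In `C1C[CH:9]=[CH:3]O1` the double bond C9-C3 lies inside a five-membered ring, and C3 is attached directly to the ring oxygen, while C9 is attached to a ring methylene group. In the product `C[C:8]1=[C:6](C)[O:7][C@H:3]2OCC[C@H:9]2[CH2:4]1` two bonds are new: C4-C9 forms and O7-C3 forms. C4-C8 drops to a single bond, C6-O7 drops to a single bond, C9-C3 drops to a single bond, and C8-C6 rises to a double bond. C3 ends up carrying two oxygen atoms. At the saddle point the reacting atoms form a ring of six atoms, and its shape is exo.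

What do these structures leave open? How high is the barrier, and by how much does the number differ from one level to another? A convention comes before any energy: the level is B3LYP-D3(BJ)/def2-SVP in the gas phase and the energies are given in electronic energy, unless something else is named; a barrier is counted from the separated molecules. The saddle point and the minima on both sides were optimised at that level, and every other level is a single point on those structures.

On the barriers, with the saddle point and the minima on both sides kept as optimised at B3LYP-D3(BJ)/def2-SVP, the barrier in electronic energy above the separated molecules in the gas phase comes to 15.3 kcal/mol at B3LYP-D3(BJ)/def2-SVP, 21.8 kcal/mol at M06-2X/6-311+G(d,p), 19.8 kcal/mol at M06-2X/6-31G(d), 23.2 kcal/mol at ωB97M-V/def2-TZVP and 19.1 kcal/mol at ωB97X-D/def2-SVP.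

The reaction energies belong in a paragraph of their own. At the level of the geometries the step has a reaction energy of -32.1 kcal/mol in electronic energy between the separate, relaxed molecules of the two sides at B3LYP-D3(BJ)/def2-SVP in the gas phase. Next stands a reaction energy of -37.1 kcal/mol in electronic energy between the separate, relaxed molecules of the two sides at M06-2X/6-31G(d)//B3LYP-D3(BJ)/def2-SVP in the gas phase. With the other basis set the result is a reaction energy of -31.6 kcal/mol in electronic energy between the separate, relaxed molecules of the two sides at M06-2X/6-311+G(d,p)//B3LYP-D3(BJ)/def2-SVP in the gas phase. Then comes a reaction energy of -37.4 kcal/mol in electronic energy between the separate, relaxed molecules of the two sides at ωB97X-D/def2-SVP//B3LYP-D3(BJ)/def2-SVP in the gas phase. The remaining level yields a reaction energy of -31.1 kcal/mol in electronic energy between the separate, relaxed molecules of the two sides at ωB97M-V/def2-TZVP//B3LYP-D3(BJ)/def2-SVP in the gas phase.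

Now the shifts of the barrier, in the same order of levels. Set against B3LYP-D3(BJ)/def2-SVP, M06-2X/6-31G(d)//B3LYP-D3(BJ)/def2-SVP raises the barrier, counted from the separated molecules, by 4.5 kcal/mol, both in electronic energy in the gas phase. Set against B3LYP-D3(BJ)/def2-SVP, M06-2X/6-311+G(d,p)//B3LYP-D3(BJ)/def2-SVP raises the barrier, counted from the separated molecules, by 6.5 kcal/mol, both in electronic energy in the gas phase. Set against B3LYP-D3(BJ)/def2-SVP, ωB97X-D/def2-SVP//B3LYP-D3(BJ)/def2-SVP raises the barrier, counted from the separated molecules, by 3.8 kcal/mol, both in electronic energy in the gas phase. Set against B3LYP-D3(BJ)/def2-SVP, ωB97M-V/def2-TZVP//B3LYP-D3(BJ)/def2-SVP raises the barrier, counted from the separated molecules, by 7.9 kcal/mol, both in electronic energy in the gas phase.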